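`C[Si](C)(C)[C:4]1=[C:1](Cl)[CH2:2][N:3]=[N:6][CH2:5]1`

How high is the barrier of the step below at each of four levels of theory, and how far does each single-point level stand from the level of the geometry?

The reactant has a ring of six atoms. C4 carries the trimethylsilyl group and C1 carries the chlorine, and these two carbons share the ring's carbon-carbon double bond. C2 stands next to C1 and C5 next to C4. Both are methylene carbons, and each is bonded to one atom of the nitrogen-nitrogen double bond, C2 to N3 and C5 to N6. The step as drawn is `C[Si](C)(C)[C:4]1=[C:1](Cl)[CH2:2][N:3]=[N:6][CH2:5]1>>C[Si](C)(C)[C:4]([C:1](Cl)=[CH2:2])=[CH2:5].[N:3]#[N:6]`. The step drawn here, read from left to right, is a retro-Diels-Alder loss of dinitrogen from a 3,6-dihydropyridazine to a diene. C2-N3 and C5-N6 break. C2-C1 and C4-C5 rise to double bonds, C1-C4 drops to a single bond, and N6-N3 rises to a triple bond.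

The saddle point and the minima on both sides were optimised at B3LYP-D3(BJ)/def2-SVP, and each other level is a single point on those structures. How high does the saddle point stand above the reactant? What does each single point make of that barrier?

Unless something else is named, an energy here is an electronic energy at B3LYP-D3(BJ)/def2-SVP in the gas phase, and a barrier is counted from the reactant at its lowest located minimum. The calculation finds a barrier of 10.8 kcal/mol in electronic energy above the reactant at its lowest located minimum at B3LYP-D3(BJ)/def2-SVP in the gas phase. The first single point gives a barrier of 13.3 kcal/mol in electronic energy above the reactant at its lowest located minimum at M06-2X/6-31G(d)//B3LYP-D3(BJ)/def2-SVP in the gas phase. The second comes to a barrier of 13.5 kcal/mol in electronic energy above the reactant at its lowest located minimum at PBE0-D3(BJ)/def2-TZVP//B3LYP-D3(BJ)/def2-SVP in the gas phase. The third yields a barrier of 16.6 kcal/mol in electronic energy above the reactant at its lowest located minimum at ωB97X-D/def2-SVP//B3LYP-D3(BJ)/def2-SVP in the gas phase.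

Now the energy of the step as a whole, with the diene and dinitrogen apart on the right-hand side. The optimising level has a reaction energy in electronic energy between the separate, relaxed molecules of the two sides at B3LYP-D3(BJ)/def2-SVP in the gas phase that comes to -27.6 kcal/mol. The first single point assigns a reaction energy in electronic energy between the separate, relaxed molecules of the two sides at M06-2X/6-31G(d)//B3LYP-D3(BJ)/def2-SVP in the gas phase that comes to -28.3 kcal/mol. The second has a reaction energy in electronic energy between the separate, relaxed molecules of the two sides at PBE0-D3(BJ)/def2-TZVP//B3LYP-D3(BJ)/def2-SVP in the gas phase that comes to -23.9 kcal/mol. The third gives a reaction energy in electronic energy between the separate, relaxed molecules of the two sides at ωB97X-D/def2-SVP//B3LYP-D3(BJ)/def2-SVP in the gas phase that comes to -26.0 kcal/mol.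

What remains is the shift of each barrier against the optimising level, in the same order. In the first case, going from B3LYP-D3(BJ)/def2-SVP to M06-2X/6-31G(d)//B3LYP-D3(BJ)/def2-SVP, in electronic energy in the gas phase, raises the barrier, counted from the reactant at its lowest located minimum, by 2.5 kcal/mol. In the second case, going from B3LYP-D3(BJ)/def2-SVP to PBE0-D3(BJ)/def2-TZVP//B3LYP-D3(BJ)/def2-SVP, in electronic energy in the gas phase, raises the barrier, counted from the reactant at its lowest located minimum, by 2.7 kcal/mol. In the third case, going from B3LYP-D3(BJ)/def2-SVP to ωB97X-D/def2-SVP//B3LYP-D3(BJ)/def2-SVP, in electronic energy in the gas phase, raises the barrier, counted from the reactant at its lowest located minimum, by 5.8 kcal/mol. Outside that comparison, ωB97M-V/def2-TZVP, which benchmarks usually find more accurate, gives this step a reaction energy of -33.8 kcal/mol on the same geometries.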